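Look at what you have on the board: `FC(F)(F)[C:1]#[N+:2][O-:5]` and `CC[C:4](C(=O)OC)=[CH2:9]`. In the left-hand partner, C1 carries the trifluoromethyl group and is triple-bonded to N2, which bears a formal positive charge. N2 is tied to O5, which bears a formal negative charge. In the right-hand partner, C4 carries an ethyl group and the ester group, and its double bond runs to C9, a bare methylene end.

What can these two do? C1 and O5 are the ends of a three-atom chain, and C4 and C9 are the ends of a double bond. Join end to end and you close a ring of five atoms, and there are two ways to pair the ends.

Here is the first way, the substituted carbon at oxygen path: `FC(F)(F)[C:1]#[N+:2][O-:5].CC[C:4](C(=O)OC)=[CH2:9]>>CC[C@:4]1(C(=O)OC)[O:5][N:2]=[C:1](C(F)(F)F)[CH2:9]1`. C1-C9 forms and O5-C4 forms, with the ring oxygen now sitting on the carbon that holds the ethyl and ester groups. Here is the second way, the substituted carbon at carbon path: `FC(F)(F)[C:1]#[N+:2][O-:5].CC[C:4](C(=O)OC)=[CH2:9]>>CC[C@:4]1(C(=O)OC)[C:1](C(F)(F)F)=[N:2][O:5][CH2:9]1`. C1-C4 forms and O5-C9 forms, and the ring oxygen now sits on the methylene carbon. On both paths the double bond between C4 and C9 drops to a single bond, and each ring keeps a double bond from C1 to N2.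

Which pairing should go more easily? Take the reasoning of a forecaster who saw only the structures. The forecaster reasoned that on the substituted carbon at carbon path C1 would bring its trifluoromethyl group onto a carbon already flanked by an ethyl group and the ester group. The forecaster thought that the conjugation of the ester group would be disrupted there. On the other path C1 would reach the open methylene C9, and the slim oxygen O5 would attach to C4. The forecaster expected that the substituted carbon at oxygen path would have the lower barrier. It guessed a size for the gap as well.

What follows is electronic energy at ωB97M-V/def2-TZVP on geometries from B3LYP-D3(BJ)/def2-SVP in the gas phase wherever nothing else is named, with each barrier counted from the separated molecules. The blind forecast that the substituted carbon at oxygen path would have the lower barrier holds: the barrier in electronic energy above the separated molecules at ωB97M-V/def2-TZVP//B3LYP-D3(BJ)/def2-SVP in the gas phase on the substituted carbon at carbon path, 11.3 kcal/mol, is higher than that on the substituted carbon at oxygen path, 8.4 kcal/mol. On the size of the gap, the blind forecast of 3.0 kcal/mol for the gap by which the substituted carbon at oxygen path would lie below the other, both barriers taken in electronic energy above the separated molecules at ωB97M-V/def2-TZVP//B3LYP-D3(BJ)/def2-SVP in the gas phase, came out 0.1 kcal/mol too large, which counts as a hit.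

Now the calculation's own verdict: the substituted carbon at oxygen path is favoured over the substituted carbon at carbon path, of the paths computed. Stated as a gap, the barrier in electronic energy above the separated molecules at ωB97M-V/def2-TZVP//B3LYP-D3(BJ)/def2-SVP in the gas phase of the substituted carbon at oxygen path lies 2.9 kcal/mol below that of the substituted carbon at carbon path.

What do the two transition states look like? They share their shape: on each path the reacting atoms form a ring of five atoms, and the ester carbonyl group lies s-cis to the reacting double bond. Take the paths one at a time. The calculation has lengths of 2.18 Å for C1-C9 and 2.58 Å for O5-C4 at the transition state of the substituted carbon at oxygen path. The rival saddle point shows lengths of 2.27 Å for C1-C4 and 2.26 Å for O5-C9 at the transition state of the substituted carbon at carbon path.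

Where do these structures stand on their paths, and how is the charge spread over them? The charges are IAO charges and the bond orders are of Wiberg's kind, in the IAO basis, at B3LYP-D3(BJ)/def2-SVP. The transition state is early in both paths.

Start with the charges at C1, the atom that makes a new carbon-carbon bond on both paths: the charge on C1 at the transition state of the substituted carbon at carbon path, -0.05 e, and that at the transition state of the substituted carbon at oxygen path, -0.04 e, are about the same. Turn next to O5 and the two carbons of the alkene, where the calculation shows O5 with a charge of -0.28 e at the transition state of the substituted carbon at oxygen path, C9 with a charge of -0.27 e and C4 with a charge of -0.01 e. The rival path has O5 with a charge of -0.26 e at the transition state of the substituted carbon at carbon path, C4 with a charge of -0.05 e and C9 with a charge of -0.22 e.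

How do the two finished rings compare? The reaction energy in electronic energy between the separate, relaxed molecules of the two sides at ωB97M-V/def2-TZVP//B3LYP-D3(BJ)/def2-SVP in the gas phase on the substituted carbon at oxygen path, -56.1 kcal/mol, is lower than that on the substituted carbon at carbon path, -52.6 kcal/mol.

One last check on the barriers: the barrier in electronic energy above the separated molecules at B3LYP-D3(BJ)/def2-SVP in the gas phase on the substituted carbon at carbon path, 5.8 kcal/mol, is higher than that on the substituted carbon at oxygen path, 3.2 kcal/mol.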